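`CC[NH:2][CH2:3][CH2:9]O.[NH:6]=[CH2:8]`

Groups as drawn: N2 carries an ethyl group and H2, C3 is a methylene between N2 and C9, C9 is a methylene carrying the hydroxyl group, and N6 carries one hydrogen and is double-bonded to C8, a methylene end: `CC[NH:2][CH2:3][CH2:9]O.[NH:6]=[CH2:8]>>CC[N:2]=[CH2:3].O[CH2:9][CH2:8][NH2:6]`. The bonds that change in this step: a carbon-carbon bond forms, a hydrogen-nitrogen bond forms, a carbon-carbon bond breaks, a hydrogen-nitrogen bond breaks, a carbon-nitrogen single bond becomes a double bond and a carbon-nitrogen double bond becomes a single bond; the members of its class, steps that start from two molecules, drawn from a public data set and recomputed here, share this pattern. Of a structure only the changing bonds, and which of them have an atom in common, decide on membership; 10 non-hydrogen atoms is the largest member's size.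

The amine partner is an amino alcohol, with an ethylamino group at one end of a two-carbon chain and a hydroxyl group at the other. The imine partner is methanimine, with no carbon group on either atom of its double bond. The C9-C3 bond breaks and C9, with its hydroxyl group, forms the new C9-C8 bond. The H2-N2 bond breaks and H2 forms the new N6-H2 bond on the imine nitrogen. Then C3-N2 rises to a double bond and C8-N6 drops to a single bond. At the saddle point the reacting atoms form a ring of six atoms: C9, C3, N2, H2, N6 and C8. One product is an imine in which N2 bears the ethyl group and a double bond to C3, now a methylene end: `C=NCC`. The other is a new amino alcohol, `[NH2:6][CH2:8][CH2:9]O`, in which N6 bears two hydrogens and C8 and C9 make up the chain between nitrogen and the hydroxyl group.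

In this class two molecules meet at the saddle point; level, geometries and harmonic frequencies: B3LYP-D3(BJ)/def2-SVP; ideal gases, 298.15 K, 1 atm each; barriers count from the separated molecules. Zero-point energy, thermal enthalpy and entropy all change on the way up; the first two changes, and minus the temperature times the third, make the electronic barrier a free energy of activation. In electronic energy the barrier is 65.5 kcal/mol, in free energy 72.9 kcal/mol: this step's correction comes to +7.4 kcal/mol. The entropy term alone comes to +10.4 kcal/mol: at the saddle point two molecules move as one unit, and free motion has turned into vibration. Four in five of 91 counted steps of the class show a correction from +8.4 kcal/mol to +11.7 kcal/mol, median +10.5 kcal/mol; this step's correction lies under that range. For a further step of the class: its electronic barrier plus 10.5 kcal/mol, margin 2.1 kcal/mol: enough in at least four of five counted steps. Tried on this step: 65.5 kcal/mol and 10.5 kcal/mol add up to 76.0 kcal/mol; the calculation gives 72.9 kcal/mol: 3.1 kcal/mol off, outside the margin. On the same geometries the more reliable ωB97M-V/def2-TZVP gives this step an electronic barrier of 77.8 kcal/mol.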